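The question is which bonds change, and between which labelled atoms, in the step `N#C[C:6]1=[C:2](c2c(F)c(F)c(F)c(F)c2F)[C@@H:4]2O[C@H:3]1[CH:1]=[CH:5]2>>N#C[C:6]#[C:2]c1c(F)c(F)c(F)c(F)c1F.o1[cH:4][cH:5][cH:1][cH:3]1`.

C4-C2 and C3-C6 are the two bonds that have to be broken, and these two bonds are all that ties C2 and C6 to the rest of the molecule on the left.

As drawn, from left to right, this step is a retro-Diels-Alder loss of an alkyne from a 7-oxanorbornadiene to a furan.

The molecule on the left is a bicycle: a six-membered carbon ring spanned by an oxygen bridge. Its two bridgehead carbons are C3 and C4; each carries one hydrogen and is bonded to the bridging oxygen. Two further bridges, of two carbons each, run between C3 and C4. One is the double bond C6-C2, with C6 bonded to C3 and C2 bonded to C4. C6 carries the cyano group and C2 carries the pentafluorophenyl ring. The other is the double bond C5-C1, with C1 bonded to C3 and C5 bonded to C4, and each of these two carbons carries one hydrogen.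

On the right stand two separate molecules, and every bond new on that side is a further bond between two atoms already joined on the left. One molecule is the alkyne, made up of C6 and C2 with their two groups, and in it C6-C2 rises to a triple bond. The other is furan, a five-membered ring of one oxygen and four carbons. It is made up of the bridging oxygen with C3, C1, C5 and C4. In it, C4-C5 and C1-C3 each rise to a double bond, and C5-C1 drops to a single bond.

A reaction energy is the difference between the separate, relaxed molecules of the two sides; electronic energies in the gas phase are used throughout; the geometries come from B3LYP-D3(BJ)/def2-SVP and stay the same at both levels.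

At B3LYP/def2-SVP this step's reaction energy is 5.5 kcal/mol; at B3LYP-D3(BJ)/def2-SVP it is 15.0 kcal/mol; the shift is +9.5 kcal/mol.

Within the class, over 242 counted steps, the shift has its median at +7.0 kcal/mol; +5.5 kcal/mol to +10.2 kcal/mol holds eight of ten; this step is among those counted and lies inside that span.

With a further step of this class in hand, the reaction energy at B3LYP-D3(BJ)/def2-SVP is estimated as the one at B3LYP/def2-SVP plus 7.0 kcal/mol; the margin is 3.2 kcal/mol (how far the span above reaches from its median); the margin is on the shift between the two levels alone, not on how accurate either level is.

On this step: 5.5 kcal/mol plus 7.0 kcal/mol gives 12.5 kcal/mol; the value computed at B3LYP-D3(BJ)/def2-SVP is 15.0 kcal/mol, a gap of 2.5 kcal/mol, inside the margin.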